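I start at the reactant end of the path, with the drawing in front of me. The step reads `C[C:5](c1ccc([N+](=O)[O-])cc1)=[CH2:9].FC(F)(F)[C:3](=[O:6])[O:4][OH:2]>>C[C@:5]1(c2ccc([N+](=O)[O-])cc2)[CH2:9][O:2]1.FC(F)(F)[C:3]([OH:6])=[O:4]`. The step drawn here, read from left to right, is an epoxidation of an alkene by a peracid (the Prilezhaev reaction).

The first molecule is `[CH2:9]=[C:5](C)c1ccc([N+](=O)[O-])cc1`. C5 and C9 share the double bond. C5 bears a methyl group and a benzene ring, and that ring carries a nitro group at the opposite ring position. C9 is a methylene end. The second molecule is `[O:6]=[C:3]([O:4][OH:2])C(F)(F)F`. C3 bears a trifluoromethyl group, holds O6 by a double bond and is joined to O4. O4 is joined to O2, and O2 carries H2. That gives me the chain O6, C3, O4, O2, H2.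

Now I compare the two sides. O2 ends up bonded to C9 and to C5, and those two carbons stay bonded to each other. C9-O2 forms. C5-O2 forms. O2-O4 breaks. O2-H2 breaks. H2-O6 forms, and the former H2 sits on O6 in the acid `[O:4]=[C:3]([OH:6])C(F)(F)F`. C9-C5 drops to a single bond. C3-O6 drops to a single bond. O4-C3 rises to a double bond. The other product is `C[C@:5]1(c2ccc([N+](=O)[O-])cc2)[CH2:9][O:2]1`, where O2 bridges C5 and C9. I have my inventory.

Before I read any numbers, I fix my terms. Barriers are counted from the complex of the two partners; unless something else is named they are given in electronic energy, in the gas phase, at B3LYP-D3(BJ)/def2-SVP. The charges are IAO charges and the bond orders are of Wiberg's kind, in the IAO basis.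

I keep my eye on O2, on its contacts to C9, C5, O4 and H2, and on H2-O6 as well. The point at 1% of the stretch of the path in which the bonds change has an electronic energy at B3LYP-D3(BJ)/def2-SVP in the gas phase of 11.5 kcal/mol above the complex of the two partners, with 2.37 Å for C9-O2 (bond order 0.06), 2.57 Å for C5-O2 (0.04), 1.81 Å for H2-O6 (0.08), 0.99 Å for O2-H2 (0.77), 1.49 Å for O2-O4 (0.89).

Where does the transition state lie? The transition state lies at 28% of the stretch of the path in which the bonds change. How high does it stand? The calculation finds a barrier in electronic energy above the complex of the two partners at B3LYP-D3(BJ)/def2-SVP in the gas phase that comes to 17.8 kcal/mol. Beside it stands a barrier in electronic energy above the complex of the two partners at ωB97M-V/def2-TZVP//B3LYP-D3(BJ)/def2-SVP in the gas phase that comes to 25.8 kcal/mol. The path has a single stage.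

How far have the changing bonds come at that saddle point? Early or late is judged here by the bond orders: on average the several forming and breaking bonds have come 23% of their way at the transition state (early under 40%, late over 60%), which makes it early; the place on the way, in per cent of the stretch, is a second measure. Of the two new bonds at O2, which has come further there? At the transition state, C5-O2 is less advanced than C9-O2. And how do the two bonds that O2 gives up compare? At the transition state, O2-H2 is less advanced than O2-O4.

Now the whole path. Do the bonds change together or one after the other? Along the path O2-O4 changes before C5-O2. For the two new bonds at O2, along the path C5-O2 lags behind C9-O2. What about H2, on its way from O2 to O6? Along the path H2-O6 and O2-H2 change together. Where on the stretch do those two bonds make their change? H2-O6 has made half of its change by 88% of the stretch of the path in which the bonds change, and O2-H2 has made half of its change by 88% of that stretch.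

I now turn to the close of the stretch, and to H2-O6 and C5-O2 there. The point at 100% of the stretch of the path in which the bonds change has an electronic energy at B3LYP-D3(BJ)/def2-SVP in the gas phase of 27.6 kcal/mol below the complex of the two partners, with 1.41 Å for C9-O2 (bond order 0.95), 1.73 Å for C5-O2 (0.72), 1.02 Å for H2-O6 (0.67), 1.57 Å for O2-H2 (0.18), 2.41 Å for O2-O4 (0.01). The path goes on beyond the point at 100% of that stretch: the energy there is still 30.0 kcal/mol above the minimum at the product end of the path. The computed step has a reaction energy of -57.6 kcal/mol in electronic energy between the minima at the two ends of the path at B3LYP-D3(BJ)/def2-SVP in the gas phase.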